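In `[H]/N=[CH:8]\[NH2:7].N=[C:2]=[O:5]>>[H]/N=[C:2](\[O:5]/[CH:8]=N\[H])[NH2:7]` the bonds that have to be made are N7-C2 and C8-O5, and the bond that has to be broken is N7-C8. Its class: steps of two public data sets, computed anew, in which bonds between the same elements form, break and change their order in the same pattern.

One reactant, `[H]/N=[CH:8]\[NH2:7]`, is formamidine: a lone carbon, C8, carries one hydrogen, an imine nitrogen by a double bond, and the amino nitrogen N7 by a single bond. N7 bears two hydrogens. The other reactant, `N=[C:2]=[O:5]`, is isocyanic acid, a chain of three heavy atoms with C2 in the middle. C2 is doubly bonded on one side to an imine nitrogen that bears one hydrogen, and on the other side to the terminal oxygen O5. Neither C2 nor O5 carries a hydrogen. Both molecules are neutral and open-chain, and no formal charge is drawn on either side of the arrow.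

In this step the amino nitrogen N7 moves from C8 to C2, and O5 attaches to C8. N7-C8 breaks, N7-C2 forms, C8-O5 forms, and C2-O5 drops to a single bond. At the saddle point the reacting atoms N7, C2, O5 and C8 form a ring of four atoms. Each of the two imine groups stands unchanged on both sides of the arrow, and no hydrogen changes its atom. In the product, `[H]/N=[CH:8]\[O:5]/[C:2]([NH2:7])=N\[H]`, O5 bridges C2 and C8; C2 now bears the amino group, and C8 bears O5 in place of N7.

The geometries come from B3LYP-D3(BJ)/def2-SVP; the barriers, electronic energies in the gas phase, count from the separated molecules. At M06-2X/def2-TZVP this step's barrier is 48.3 kcal/mol, at ωB97M-V/def2-TZVP 47.0 kcal/mol: a move by -1.3 kcal/mol. For that change the class's median is -1.0 kcal/mol over 121 steps computed alike; eight of ten lie between -2.4 kcal/mol and -0.1 kcal/mol; this step lies inside that span. Add the class's median to a barrier at M06-2X/def2-TZVP: in eight of ten or more of these steps the sum lay within 1.4 kcal/mol of the barrier at ωB97M-V/def2-TZVP; on a next step of the class allow for as much. For this step the sum is 47.3 kcal/mol and the barrier at ωB97M-V/def2-TZVP 47.0 kcal/mol: 0.3 kcal/mol apart, within the allowance; without the median added the miss is 1.3 kcal/mol; this step is one of the 121 steps counted.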